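Look at what sits on the reacting atoms in this reaction: `COc1cccc(-c2cn[c:8]([N:6]=[N+:9]=[N-:5])[n:7]c2)c1>>COc1cccc(-c2cn[c:8]3[n:6][n:9][n:5][n:7]3c2)c1`. On the left you have a single neutral molecule, a pyrimidine ring that carries an azide group on C8 and, further round the ring, a methoxyphenyl group. As drawn, from left to right, this step is an azide-tetrazole ring closure.

What exactly hangs on C8? The azide chain starts there: N6 is bound to C8, N9 stands in the middle of the chain with a formal positive charge, and N5 ends it with a formal negative charge. And what stands beside that chain? You find N7, a ring nitrogen bound directly to C8.

Which atoms meet? The chain end N5 and the ring nitrogen N7: the N7-N5 bond is new on the product side. How large is the ring it closes? Count C8, N6, N9, N5 and N7, and you reach five atoms. The right side again holds a single molecule, now a fused bicycle, in which the five-membered tetrazole ring shares C8 and N7 with the six-membered ring, and N7 is the bridgehead nitrogen.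

Which bonds are gone? You will find none: the drawing breaks no bond between the labelled atoms. C8-N6, a single bond on the left, gains double-bond character on the right, while the double bonds N6-N9 and N9-N5 become aromatic ring bonds. And the formal charges? The product is drawn with none on N9 or N5.

For both reaction energies the reactant side's energy is taken off the product side's: a difference between the reactant and the product, each at its lowest located minimum; energies, geometries and harmonic frequencies alike come from B3LYP-D3(BJ)/def2-SVP, gas phase; the class is one in which one molecule becomes another; 298.15 K, every species an ideal gas at 1 atm. The electronic reaction energy of this step, 5.9 kcal/mol, becomes 7.9 kcal/mol in free energy: the correction amounts to +2.0 kcal/mol. +1.8 kcal/mol is the entropy term by itself: with the count of molecules unchanged, translation carries over and rotation nearly so; the rest of the correction, +0.2 kcal/mol, is zero-point energy and thermal enthalpy. Over 14,077 computed steps of every class in which one molecule becomes another (up to 26 non-hydrogen atoms), the median correction is 0.0 kcal/mol, four in five from -1.7 kcal/mol to +2.8 kcal/mol; where no class is known, nothing is added to the electronic reaction energy; keep a margin of 2.8 kcal/mol. Set apart as this class, 401 counted steps show a median correction of +2.2 kcal/mol, with +1.9 kcal/mol to +2.7 kcal/mol for four in five; the step told here stands inside that range. Knowing the class sharpens the estimate: add 2.2 kcal/mol to the electronic reaction energy of a further step to reach the one in free energy, margin 0.5 kcal/mol, as far as that range reaches from the median; the margins told here describe the correction's spread, not the reaction energy's accuracy. Worked on this step, the rule by the count of molecules keeps 5.9 kcal/mol; computed: 7.9 kcal/mol; 2.0 kcal/mol apart, inside the count's margin of 2.8 kcal/mol. The class's rule yields 5.9 kcal/mol plus 2.2 kcal/mol, that is 8.1 kcal/mol, and leaves 0.2 kcal/mol to the computed 7.9 kcal/mol: inside the class's margin of 0.5 kcal/mol; the nearer estimate is the class's.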